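The reaction is `C/[C:2](C(=O)C(F)(F)F)=[S+:3]\[O-:7].FC(F)(F)[C:1]#[CH:4]>>C[C@@:2]1(C(=O)C(F)(F)F)[S:3][O:7][CH:4]=[C:1]1C(F)(F)F`. On the left, C2 carries a methyl group and a carbonyl group that ends in a trifluoromethyl group. C2 is double-bonded to S3, which has a formal positive charge and bears O7 with a formal negative charge. In the alkyne, C1 carries a trifluoromethyl group and C4 carries a hydrogen atom.

Which bonds must change on the way to the product? Two bonds form, C2-C1 and O7-C4, and they close a five-membered ring of C2, S3, O7, C4 and C1. C2-S3 drops to a single bond. C1-C4 is drawn triple on the left and double on the right.

What kind of step is this?

The step drawn here, read from left to right, is a 1,3-dipolar cycloaddition of a sulfine (a thiocarbonyl oxide) to an alkyne. This sulfine has two forms, and this step starts from the one with the larger group on carbon across from the oxygen; its barrier and reaction energy count from that form alone.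

What shape does the saddle point take? The reacting atoms form a ring of five atoms, and the transition state is s-cis: the non-reacting carbonyl group on C2 has its oxygen on the same side of its bond to C2 as the double bond C2-S3.

How high is that saddle point, and which number is meant by its barrier? For everything that comes now, energies are given in electronic energy at ωB97M-V/def2-TZVP//B3LYP-D3(BJ)/def2-SVP in the gas phase and a barrier is counted from the separated molecules, unless something else is named. The calculation places this step at a barrier of 22.4 kcal/mol in electronic energy above the separated molecules at ωB97M-V/def2-TZVP//B3LYP-D3(BJ)/def2-SVP in the gas phase.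

What becomes of that number when the structures stay and the level of theory changes? On the geometries optimised at B3LYP-D3(BJ)/def2-SVP, the saddle point's and those of the minima on both sides, the barrier in electronic energy above the separated molecules in the gas phase comes to 11.7 kcal/mol at B3LYP-D3(BJ)/def2-SVP, 11.0 kcal/mol at B3LYP-D3(BJ)/6-31G(d), 21.6 kcal/mol at B3LYP-D3(BJ)/def2-TZVP, 14.0 kcal/mol at M06-2X/6-31G(d) and 22.4 kcal/mol at ωB97M-V/def2-TZVP.

How does each of these compare with the level on which the geometries were optimised? Three comparisons can be taken one at a time. In electronic energy in the gas phase, the change from B3LYP-D3(BJ)/def2-SVP to B3LYP-D3(BJ)/6-31G(d)//B3LYP-D3(BJ)/def2-SVP moves the barrier, counted from the separated molecules, by 0.7 kcal/mol: the two values count as about the same. Next, in electronic energy in the gas phase, the change from B3LYP-D3(BJ)/def2-SVP to B3LYP-D3(BJ)/def2-TZVP//B3LYP-D3(BJ)/def2-SVP raises the barrier, counted from the separated molecules, by 9.9 kcal/mol. Then, in electronic energy in the gas phase, the change from B3LYP-D3(BJ)/def2-SVP to M06-2X/6-31G(d)//B3LYP-D3(BJ)/def2-SVP raises the barrier, counted from the separated molecules, by 2.3 kcal/mol.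

And what does a continuum around the molecules do to the barrier? Two solvents are on hand, each with two models. At B3LYP-D3(BJ)/def2-SVP, in electronic energy, a conductor-like polarizable continuum model of acetonitrile in place of the gas phase raises the barrier, counted from the separated molecules, by 2.8 kcal/mol. With the second model of that solvent, at B3LYP-D3(BJ)/def2-SVP, in electronic energy, the SMD (solvation model based on density) continuum model of acetonitrile in place of the gas phase raises the barrier, counted from the separated molecules, by 1.9 kcal/mol. Turning to the other solvent, at B3LYP-D3(BJ)/def2-SVP, in electronic energy, a conductor-like polarizable continuum model of toluene in place of the gas phase raises the barrier, counted from the separated molecules, by 1.6 kcal/mol. With its second model, at B3LYP-D3(BJ)/def2-SVP, in electronic energy, the SMD (solvation model based on density) continuum model of toluene in place of the gas phase raises the barrier, counted from the separated molecules, by 1.2 kcal/mol.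

Where does the step lead, once the five-membered ring is closed?

The step has a reaction energy of -50.7 kcal/mol in electronic energy between the minima at the two ends of the path at ωB97M-V/def2-TZVP//B3LYP-D3(BJ)/def2-SVP in the gas phase. The same path has a reaction energy of -57.7 kcal/mol in electronic energy between the minima at the two ends of the path at B3LYP-D3(BJ)/def2-SVP in the gas phase.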